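`[CH3:7][OH:9].COC(=O)CC[C:2](C)=[O:4]`

Notes to self on this step. C2 is a carbonyl carbon with O4 double-bonded to it. It carries a methyl group and a chain of two methylene groups leading to the ester group. C7 is the only carbon of the alcohol, with O9 on it. O9 holds H9, and C7 holds H7 plus two further hydrogens.

The reaction as drawn: `[CH3:7][OH:9].COC(=O)CC[C:2](C)=[O:4]>>[CH2:7]=[O:9].COC(=O)CC[C@@H:2](C)[OH:4]`

The step drawn here, read from left to right, is an uncatalysed transfer of two hydrogens from an alcohol to a carbonyl group.

H7 leaves C7 for C2, and H9 leaves O9 for O4. So H7-C2 and H9-O4 form, while H7-C7 and O9-H9 break. C7-O9 rises to a double bond and C2-O4 drops to a single bond.

The forecaster reasoned that no metal, acid or base would help here. It reasoned that C7 would be a poor source of H7 because that carbon has no alkyl groups to support positive character. The forecaster expected the step to be uphill, since the new aldehyde carbonyl should be weaker than the ketone carbonyl lost. The forecaster concluded that all of these should push the barrier up. The forecaster argued that an uphill step should have a transition state resembling the products, so that it should lie late. It expected H9 to move earlier between the two oxygens, while H7 between two carbons should finish later. Both shifts should still belong to one passage with no plateau, so the path should run in one stage.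

Now the calculation. Here the level is B3LYP-D3(BJ)/def2-SVP in the gas phase, energies are told in electronic energy and a barrier is measured from the complex of the two partners, save where something else is named. Bond orders are Wiberg bond orders in the IAO basis.

Look at H7 and H9, each between its two heavy atoms. 6% of the way along the stretch of the path in which the bonds change, the electronic energy at B3LYP-D3(BJ)/def2-SVP in the gas phase lies 12.8 kcal/mol above the complex of the two partners; H7-C2 measures 1.91 Å (bond order 0.05), H9-O4 measures 1.58 Å (0.12), H7-C7 measures 1.10 Å (0.90), O9-H9 measures 0.98 Å (0.75).

Where does the transition state lie? 47% of the stretch of the path in which the bonds change lies before the transition state. On the position: the blind forecast that the transition state would be late does not hold: the four forming and breaking bonds have made 53% of their change in bond order at the transition state, on average: by that measure (under 40% early, over 60% late) it is central; where it lies on the way, in per cent of the stretch, is another measure.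

Then the height. The transition state stands at a barrier of 41.5 kcal/mol in electronic energy above the complex of the two partners at ωB97M-V/def2-TZVP//B3LYP-D3(BJ)/def2-SVP in the gas phase. The path itself carries a barrier of 35.4 kcal/mol in electronic energy above the complex of the two partners at B3LYP-D3(BJ)/def2-SVP in the gas phase. The blind forecast of 48.0 kcal/mol for the barrier in electronic energy above the complex of the two partners at B3LYP-D3(BJ)/def2-SVP in the gas phase turned out 12.6 kcal/mol too high.

H7 and H9 again, beyond the transition state. 49% of the way along the stretch of the path in which the bonds change, the electronic energy at B3LYP-D3(BJ)/def2-SVP in the gas phase lies 35.2 kcal/mol above the complex of the two partners; H7-C2 measures 1.32 Å (bond order 0.50), H9-O4 measures 1.12 Å (0.52), H7-C7 measures 1.37 Å (0.43), O9-H9 measures 1.27 Å (0.35).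

At 49% of that stretch the path is not yet at its end: the energy there lies 23.0 kcal/mol above the minimum at the product end of the path. The step has a reaction energy of 12.2 kcal/mol in electronic energy between the minima at the two ends of the path at B3LYP-D3(BJ)/def2-SVP in the gas phase.

Do the forming bonds change together or one after the other? Along the path H9-O4 and H7-C2 change together. For the sequence across the two hydrogens, the blind forecast that O9-H9 would change before H7-C2 along the path stays open: the calculation does not settle it. The forecast that the path would run in one stage holds: the path has a single stage.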